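`Fc1c(F)c(F)c([C@H:3]2[CH2:2][C:1](c3ccccc3)=[N:5]2)c(F)c1F>>Fc1c(F)c(F)c(/[CH:3]=[N:5]/[C:1](c2ccccc2)=[CH2:2])c(F)c1F`

`FC(F)(F)O[C@H:3]1[CH2:2][C:1](c2ccccc2)=[N:5]1>>FC(F)(F)O/[CH:3]=[N:5]/[C:1](c1ccccc1)=[CH2:2]`

The two reactions drawn here belong to one class: read from left to right, each is a four-electron ring opening of a 1-azetine.

Single change between the two drawings: the group on C3. The pentafluorophenyl member has a pentafluorophenyl ring bonded there through a ring carbon; the trifluoromethoxy member has a trifluoromethoxy group bonded there through its oxygen. Everything else is drawn alike.

Each reactant is a four-membered ring of three carbons and one nitrogen, with one carbon-nitrogen double bond inside the ring. Going round it: C1 carries a phenyl ring and is double-bonded to N5, N5 is single-bonded to C3, C3 carries the varied group and a hydrogen, and C2 is a methylene joining C3 back to C1.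

Same bond changes for both members, so I note them once. C2-C3 breaks, and no bond forms between atoms that were apart. The ring opens there. C1-N5 drops to a single bond, C1-C2 rises to a double bond, and N5-C3 rises to a double bond.

Where the varied group sits: directly on C3, an atom of the breaking bond.

Each product is an open chain running C2, C1, N5, C3: a methylene end, then the carbon with the phenyl ring, then the nitrogen, then the carbon with its hydrogen and the varied group.

One set of geometries, from B3LYP-D3(BJ)/def2-SVP, serves both kinds of energy, and the harmonic frequencies come from there too; at 1.0 kcal/mol or less a gap counts as too close to call; the zero of both barriers is the reactant at its lowest located minimum; every barrier below is computed at B3LYP-D3(BJ)/def2-SVP in the gas phase; a free energy here means 298.15 K and an ideal gas at 1 atm for every molecule.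

In electronic energy the calculation gives 29.9 kcal/mol for the pentafluorophenyl member and 27.1 kcal/mol for the trifluoromethoxy member: the trifluoromethoxy member has the lower one, by 2.8 kcal/mol.

The pentafluorophenyl member comes to a barrier of 28.0 kcal/mol in free energy, the trifluoromethoxy member to one of 26.3 kcal/mol; between the two lies a gap of 1.7 kcal/mol, the trifluoromethoxy member being the lower.

The barriers move by -1.9 kcal/mol for the pentafluorophenyl member and by -0.8 kcal/mol for the trifluoromethoxy member between electronic energy and free energy; the gap, the trifluoromethoxy member's barrier less the pentafluorophenyl member's, goes from -2.8 kcal/mol to -1.7 kcal/mol: a move of 1.1 kcal/mol.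

Across 399 counted pairs of 336 reactions in this class, the sizes of the moves have these medians: 1.6 kcal/mol for a barrier, 0.3 kcal/mol for a gap; for eight of ten gaps the move is 0.7 kcal/mol or less; where the gap is called in electronic energy, in 266 pairs, the order holds in free energy in 251, turns in none and is too close to call in 15; the count holds this pair too.

Turning to a further pair of the class, take the gap in electronic energy as the estimate of the gap in free energy, usually to within 0.7 kcal/mol; a barrier by itself moves by 1.6 kcal/mol in the median, at least twice as far as a gap (0.3 kcal/mol); these numbers leave aside how near the harmonic treatment comes to the truth.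

Worked on this pair: a move of 1.1 kcal/mol, beyond the 0.7 kcal/mol that eight of ten keep; the order of the two holds, with the trifluoromethoxy member the lower in electronic energy as in free energy.

How often such an estimate holds was counted on some computed cases of the class; for further cases it may hold less often.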